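Let us start with what the drawing shows. The reactant `[CH2:5]=[CH:6]/[CH:9]=[CH:1]\[CH:3]=[CH:2]\O[Si](C)(C)C` is an open chain of six carbons, running C2, C3, C1, C9, C6, C5. C2 carries the trimethylsiloxy group through its oxygen, and C5 at the other end is a plain methylene terminus. The drawn double bonds are C3-C2, C9-C1 and C5-C6. The product `C[Si](C)(C)O[C@@H:2]1[CH:3]=[CH:1][CH:9]=[CH:6][CH2:5]1` is a six-membered ring. To get there, C5-C2 forms. C5-C6 drops to a single bond, C9-C1 drops to a single bond and C3-C2 drops to a single bond, while C6-C9 rises to a double bond and C1-C3 rises to a double bond. C2 ends up saturated and still bears the siloxy oxygen.

What would we expect before any number? The forecaster reasoned that the lowest minimum of the reactant would be stretched out, so that folding the chain should add to the cost of closing it. It thought that the oxygen substituent on the terminus should ease the closure somewhat against the unsubstituted triene. For the reaction energy, the forecaster argued that trading a pi bond for a sigma bond should pay, and that lost conjugation of the enol ether would take some of that back.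

Now we need a convention: energies are given in electronic energy at ωB97M-V/def2-TZVP//B3LYP-D3(BJ)/def2-SVP in the gas phase, unless something else is named, and a barrier is counted from the reactant at its lowest located minimum. For this ring closure the calculation gives a barrier in electronic energy above the reactant at its lowest located minimum at ωB97M-V/def2-TZVP//B3LYP-D3(BJ)/def2-SVP in the gas phase that comes to 27.0 kcal/mol. On that height, the blind forecast of 28.0 kcal/mol for the barrier in electronic energy above the reactant at its lowest located minimum at ωB97M-V/def2-TZVP//B3LYP-D3(BJ)/def2-SVP in the gas phase lies 1.0 kcal/mol over the calculated value and counts as a hit. The blind forecast of -15.0 kcal/mol for the reaction energy in electronic energy between the separate, relaxed molecules of the two sides at ωB97M-V/def2-TZVP//B3LYP-D3(BJ)/def2-SVP in the gas phase lies 0.4 kcal/mol over the calculated value and counts as a hit.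

Next we walk through the kinds of energy. With vibrations in their ground state, going from electronic energy to electronic energy with zero-point energy at B3LYP-D3(BJ)/def2-SVP in the gas phase moves the barrier, counted from the reactant at its lowest located minimum, by 0.1 kcal/mol, which counts as about the same. The enthalpy of activation is the heat content of the saddle point minus that of the reactant, thermal terms included. Here going from electronic energy to enthalpy at B3LYP-D3(BJ)/def2-SVP in the gas phase moves the barrier, counted from the reactant at its lowest located minimum, by 0.9 kcal/mol, which counts as about the same. One step on, going from electronic energy to free energy (harmonic, 1 atm) at B3LYP-D3(BJ)/def2-SVP in the gas phase raises the barrier, counted from the reactant at its lowest located minimum, by 2.4 kcal/mol. If we treat the soft vibrations differently, going from electronic energy to free energy (low modes after Grimme, 1 atm) at B3LYP-D3(BJ)/def2-SVP in the gas phase raises the barrier, counted from the reactant at its lowest located minimum, by 1.7 kcal/mol. Changing the standard state, we arrive at a barrier in free energy (harmonic, 1 M) above the reactant at its lowest located minimum at ωB97M-V/def2-TZVP//B3LYP-D3(BJ)/def2-SVP in the gas phase that comes to 29.4 kcal/mol.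

There remains the question of where we start counting. Taking the other starting point, we find a barrier in electronic energy above the minimum at the reactant end of the path at ωB97M-V/def2-TZVP//B3LYP-D3(BJ)/def2-SVP in the gas phase that comes to 18.8 kcal/mol.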